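Take the bonds that have to be made and broken in `N#CC[C:4](=[O:8])[CH:5]=[C:2]=[O:1].C1C[C:9](=[O:10])C1>>N#CC[C:4]1=[CH:5][C:2](=[O:1])[O:10][C:9]2(CCC2)[O:8]1`. As drawn, from left to right, this step is a [4+2] cycloaddition of an alpha-oxoketene with a carbonyl compound to a 1,3-dioxin-4-one. What are the two molecules? On the left you have `N#CC[C:4](=[O:8])[CH:5]=[C:2]=[O:1]`, a chain that ends in the ketene unit: O1 is double-bonded to C2, and C2 is double-bonded to C5. C5 carries one hydrogen and is joined to C4, a ketone carbon with O8 as its oxygen. C4 also bears the cyanomethyl group, a methylene with the cyano group on it. The partner is `[O:10]=[C:9]1CCC1`, cyclobutanone: C9 belongs to a four-membered ring of carbons, and O10 is double-bonded to it. Which bonds are new? There are two of them: O8-C9 forms, and C2-O10 forms. The ketone oxygen of the chain thus attaches to the carbonyl carbon of the partner, and the partner's oxygen attaches to the ketene carbon. Does any bond break outright? As drawn, none does. What happens to the double bonds, then? C9-O10 drops to a single bond, O8-C4 drops to a single bond and C5-C2 drops to a single bond, while C4-C5 rises to a double bond. What you get is `N#CC[C:4]1=[CH:5][C:2](=[O:1])[O:10][C:9]2(CCC2)[O:8]1`, with a new six-membered ring made of C4, C5, C2, O10, C9 and O8. C9 now bears two ring oxygens and is the spiro centre shared with the four-membered ring, C2 bears O1 as its carbonyl oxygen beside O10, and C4 bears the cyanomethyl group on its new double bond to C5. The geometries come from B3LYP-D3(BJ)/def2-SVP; the barriers, electronic energies in the gas phase, count from the complex of the two partners. The two molecules first bind to a complex that lies 3.9 kcal/mol below them at B3LYP/def2-SVP; from the separated molecules the saddle point stands at 3.3 kcal/mol: the barriers here count from the complex, where the climb starts. The depth of the complex is no sharp number here: in a double-zeta basis close partners borrow each other's basis functions, and that lowers both the complex and the transition state by a few kcal/mol against the separated molecules. This step's barrier reads 7.2 kcal/mol at B3LYP/def2-SVP and 5.8 kcal/mol at B3LYP-D3(BJ)/def2-SVP, a move by -1.4 kcal/mol. Among the 248 steps of its class computed alike the median move is -0.7 kcal/mol; between -1.7 kcal/mol and +1.4 kcal/mol lie eight of ten: this step lies inside that span. What to allow for on a next step of this class computed alike: 2.1 kcal/mol around the barrier at B3LYP/def2-SVP with the class's median added, as in eight of ten or more of these steps. On this step itself 7.2 kcal/mol with the median added gives 6.5 kcal/mol, 0.7 kcal/mol from the 5.8 kcal/mol at B3LYP-D3(BJ)/def2-SVP: within that allowance; taken as it is, the barrier at B3LYP/def2-SVP misses that at B3LYP-D3(BJ)/def2-SVP by 1.4 kcal/mol; this step is one of the 248 steps counted.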